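In `C[C@@H:8]1[N:9]([CH:1]=O)[CH2:7]1` the three-membered ring is made of C7, C8 and N9: C8 carries a methyl group and one hydrogen, C7 is a methylene carbon with two hydrogens, and N9 carries a formyl group through C1; the step takes this molecule to `C/[CH:8]=[N:9]/[CH2:7][CH:1]=O`. In this step, as in every member of its class, a carbon-carbon bond forms, a carbon-carbon bond breaks, a carbon-nitrogen bond breaks and a carbon-nitrogen single bond becomes a double bond; the members are steps that start from one molecule, all from two public data sets and recomputed here. Membership goes by the changing bonds and by which of them share an atom, not by what else the molecule bears; the largest member has 10 non-hydrogen atoms.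

Here the drawing gives each of those changes its atoms. C8-C7 breaks, and that opens the ring, the one ring in the molecule. N9-C1 breaks, and that takes the formyl group off the nitrogen. C7-C1 forms, and that puts the same group on the methylene carbon, the neighbour of N9. C8-N9 rises to a double bond. The product is an open chain: C8 now bears the methyl group, its hydrogen and the double bond to N9, N9 has C7 as its one other neighbour, and C7 now bears the aldehyde carbon C1. The reactant is drawn with a set configuration at C8, and that stereocentre is gone in the product, where the double bond is drawn with the methyl group and C7 on opposite sides.

Electronic energies in the gas phase, barriers from the minimum at the reactant end of the path; both levels on geometries from B3LYP-D3(BJ)/def2-SVP. The barrier of this step: 78.2 kcal/mol at B3LYP/def2-SVP; 78.1 kcal/mol at B3LYP-D3(BJ)/def2-SVP; the move, -0.1 kcal/mol. Over 162 steps of the class, computed alike, that change has a median of -0.6 kcal/mol; its middle eight tenths run from -1.7 kcal/mol to +0.2 kcal/mol: this step lies inside that span. The class's median move, -0.6 kcal/mol, is smaller than the allowance, so it is the allowance that counts; for a next step computed alike expect the barrier at B3LYP-D3(BJ)/def2-SVP within 1.1 kcal/mol of its barrier at B3LYP/def2-SVP plus the class's median: eight of ten or more of the counted steps lay inside. Taken as it is, this step's barrier at B3LYP/def2-SVP misses the one at B3LYP-D3(BJ)/def2-SVP by 0.1 kcal/mol; the class's median added gives a sum of 77.6 kcal/mol, 0.5 kcal/mol away: within the allowance; here the barrier at B3LYP/def2-SVP taken as it is lies nearer than the sum. This step belongs to the 162 steps counted.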